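`COc1ccc(/[C:5]([CH3:4])=[CH:6]/[C:7](C)=[O:8])cc1`

Which bonds have to be made and broken, H4-O8 and H4-C4, in this reaction: `COc1ccc(/[C:5]([CH3:4])=[CH:6]/[C:7](C)=[O:8])cc1>>COc1ccc([C:5](=[CH2:4])/[CH:6]=[C:7](/C)[OH:8])cc1`? As drawn, from left to right, this step is a [1,5] sigmatropic shift of hydrogen from a methyl group, cis to the carbonyl group, to the oxygen of an enone or enal, giving a dienol. What do you start from? The reactant is an enone: C7 is the carbonyl carbon, double-bonded to O8, and it carries a methyl group. Its other neighbour is C6, which bears one hydrogen and is double-bonded to C5. C5 carries a benzene ring with a methoxy group para to it, and also the methyl carbon C4, whose three hydrogens include H4. Where does H4 have to go? It passes from C4 to O8: H4-C4 breaks and H4-O8 forms. Along the chain between those two atoms, C4-C5 rises to a double bond, C5-C6 drops to a single bond, C6-C7 rises to a double bond, and C7-O8 drops to a single bond. What do you hold in the product? You hold a dienol, whose C4 is a methylene end and whose O8 bears the former H4 as a hydroxyl group. Counted from the reactant at its lowest located minimum: electronic energies, gas phase, geometries from B3LYP-D3(BJ)/def2-SVP throughout. -0.3 kcal/mol: by so much this step's barrier moves from B3LYP/def2-SVP, 26.3 kcal/mol, to B3LYP-D3(BJ)/def2-SVP, 26.0 kcal/mol. The moves of 225 steps computed alike in its class have the median -0.3 kcal/mol; eight of ten of those steps lie between -0.6 kcal/mol and +0.2 kcal/mol: this step lies inside that span. A small median move, -0.3 kcal/mol: the allowance is what to mind; for a next step computed alike, put the B3LYP-D3(BJ)/def2-SVP barrier at the B3LYP/def2-SVP barrier plus the class's median, allowance 0.5 kcal/mol: among the steps counted the allowance covered eight of ten or more. The bare distance between this step's two barriers is 0.3 kcal/mol; after the median is added the sum, 26.0 kcal/mol, stands 0.0 kcal/mol away, within the allowance. This step is itself among the 225 steps counted.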